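`C=C[C:4](C(=O)OC)=[N+:9]=[N-:6].C[C:3]#[C:7]Br`

The diazo carbon C4 carries a vinyl group and a methyl ester group and bears no hydrogen. The two alkyne carbons also bear no hydrogen: C3 carries a methyl group and C7 a bromine atom. From C4 the diazo unit runs to N9, which has a formal positive charge, and on to the terminal N6, which has a formal negative charge. The reaction as drawn is `C=C[C:4](C(=O)OC)=[N+:9]=[N-:6].C[C:3]#[C:7]Br>>C=C[C@@:4]1(C(=O)OC)[N:9]=[N:6][C:3](C)=[C:7]1Br`. The step drawn here, read from left to right, is a 1,3-dipolar cycloaddition of a diazo compound to an alkyne.

C4 and N6 are the two ends of the diazo unit, and C3 and C7 are the two ends of the triple bond. Two new bonds form between the molecules. C4-C7 forms between the diazo carbon and the bromine-bearing alkyne carbon. N6-C3 forms between the terminal nitrogen and the methyl-bearing alkyne carbon. No bond breaks in this step. C4-N9 drops to a single bond, and C7-C3 drops from a triple bond to a double bond. N9-N6 is drawn as a double bond on both sides of the arrow. At the saddle point the reacting atoms C4, C7, C3, N6 and N9 form a ring of five atoms, and the ester carbonyl group is s-trans to the reacting C4-N9 double bond.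

The product `C=C[C@@:4]1(C(=O)OC)[N:9]=[N:6][C:3](C)=[C:7]1Br` holds every atom of both starting molecules and bears no formal charges. Its ring has five members, three carbons and two nitrogens, and runs in the order C4, N9, N6, C3, C7. Each group stays where it stood: the vinyl group and the ester group on C4, the methyl group on C3 and the bromine atom on C7. C4 is now bonded to four different neighbours, namely the vinyl group, the ester carbon, N9 and C7, and the product is drawn with one configuration at this centre. The bromine-bearing ring carbon C7 is therefore bonded directly to C4, and the methyl-bearing ring carbon C3 is bonded directly to N6.

Energies are electronic, at B3LYP-D3(BJ)/def2-SVP in the gas phase, counted from the complex of the two partners; how far a bond has come means the share made of its change in Wiberg bond order between the path's two ends. This step's barrier is 23.4 kcal/mol and its reaction energy -36.2 kcal/mol. The saddle point has C4-C7 at 2.32 Å (bond order 0.26) and N6-C3 at 2.20 Å (bond order 0.29). 27%: so far, on the mean, the two forming bonds have come at the saddle point; over 233 steps of the class, computed alike, the median is 27%, and the middle eight tenths run from 23% to 30%: this step lies inside that span. Halved at the median of their reaction energies, -44.0 kcal/mol, these steps show a median of 25% at the saddle points of the more downhill half and of 28% in the other half: in this class the bonds have come less far at the saddle points of the more downhill steps; this step is of the less downhill half. Beside two other classes computed alike, from the most downhill on, each with its median reaction energy and the median of how far the bonds have come at its saddle points: this step's class, 233 steps: -44.0 kcal/mol, 27%; a 1,3-dipolar cycloaddition of a sulfine (a thiocarbonyl oxide) to an alkene, 299 steps: -30.6 kcal/mol, 37%; a 1,5-shift of an acyl group between the two oxygens of an enol ester of a 1,3-dicarbonyl compound, 73 steps: +0.3 kcal/mol, 50%. At the more reliable ωB97M-V/def2-TZVP the median reaction energy for the 1,3-dipolar cycloaddition of a sulfine to an alkene would be about -27 kcal/mol in place of -30.6 kcal/mol.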